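Start with what sits on the reacting atoms, and keep the drawing in front of you: `CC(=O)[C:2]#[N+:8][O-:5].CC[C:3]#[C:6]C(=O)OC>>CC[c:3]1[o:5][n:8][c:2](C(C)=O)[c:6]1C(=O)OC`. The step drawn here, read from left to right, is a 1,3-dipolar cycloaddition of a nitrile oxide to an alkyne.

Which groups do you find there? On the left you have the nitrile oxide, `CC(=O)[C:2]#[N+:8][O-:5]`. Its reacting atoms run from O5 through N8 to C2, with a triple bond between C2 and N8. C2 bears an acetyl group, so a ketone carbonyl stands next to that reacting carbon. N8 carries a formal positive charge, O5 carries a formal negative charge, and neither bears any further group. The alkyne, `CC[C:3]#[C:6]C(=O)OC`, has C3 and C6 joined by a triple bond. What sits on its two ends? C3 bears an ethyl group, and C6 bears a methyl ester group, attached through the carbonyl carbon of the ester. Each alkyne carbon carries a substituent, and neither carries a hydrogen.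

Which end of the alkyne meets which end of the nitrile oxide? Read it off the labels: C2 bonds to C6, and O5 bonds to C3. So two bonds form, C2-C6 and O5-C3. And the triple bonds? C2-N8 drops to a double bond, and C6-C3 drops to a double bond as well.

What do you hold at the end? A new ring of five atoms, made up of O5, N8, C2, C6 and C3, with no formal charges left. C3 now bears the ethyl group and O5, C2 the acetyl group, and C6 the methyl ester group.

On geometries from B3LYP-D3(BJ)/def2-SVP throughout: electronic energies in the gas phase, with barriers from the separated molecules. The barrier of this step: 6.0 kcal/mol at B3LYP-D3(BJ)/def2-SVP; 10.1 kcal/mol at ωB97M-V/def2-TZVP; the move, +4.1 kcal/mol. Over 107 steps of the class, computed alike, that change has a median of +4.4 kcal/mol; its middle eight tenths run from +3.4 kcal/mol to +6.1 kcal/mol: this step lies inside that span. Add the class's median to a barrier at B3LYP-D3(BJ)/def2-SVP: in eight of ten or more of these steps the sum lay within 1.7 kcal/mol of the barrier at ωB97M-V/def2-TZVP; on a next step of the class allow for as much. On this step itself 6.0 kcal/mol with the median added gives 10.4 kcal/mol, 0.3 kcal/mol from the 10.1 kcal/mol at ωB97M-V/def2-TZVP: within that allowance.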